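Let us put the step on the board: `Cl[C:7]([CH:8]=[CH2:1])=[CH2:9].FC(F)[CH:6]=[O:4]>>FC(F)[C@@H:6]1[CH2:9][C:7](Cl)=[CH:8][CH2:1][O:4]1`. Chlorine sits on C7, and C7 stands next to the methylene end C9. The other methylene end, C1, hangs on C8. In the second molecule the difluoromethyl group sits on the aldehyde carbon C6, and C6 is double-bonded to O4.

The step drawn here, read from left to right, is a hetero-Diels-Alder reaction of a diene with a heterodienophile.

We read the changes off the drawing. C9-C6 forms and C1-O4 forms, which closes a ring of six atoms in the product. C7-C8 rises to a double bond. C9-C7 drops to a single bond, C8-C1 drops to a single bond, and C6-O4 drops to a single bond. We follow the endo path.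

What height does the climb have, going by the drawing alone? From the structures one would expect the difluoromethyl group to make C6 very electrophilic. The forecaster reasoned that this should bring the barrier of a simple aldehyde down to the range of activated dienophiles. The forecaster reasoned that two pi bonds would be traded for two sigma bonds over the whole step. It expected a less exothermic result than the all-carbon case because a carbon-oxygen single bond would replace a carbon-oxygen double bond.

We now come to energies, and what follows is electronic energy at ωB97M-V/def2-TZVP on geometries from B3LYP-D3(BJ)/def2-SVP in the gas phase, with each barrier counted from the separated molecules, wherever nothing else is named. The calculation finds a barrier of 18.9 kcal/mol in electronic energy above the separated molecules at ωB97M-V/def2-TZVP//B3LYP-D3(BJ)/def2-SVP in the gas phase. The blind forecast of 20.0 kcal/mol for the barrier in electronic energy above the separated molecules at ωB97M-V/def2-TZVP//B3LYP-D3(BJ)/def2-SVP in the gas phase lies 1.1 kcal/mol over the calculated value and counts as a hit.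

Next we change the kind of energy and keep the same saddle point. Zero-point energy is the energy of vibration that every molecule keeps even at rest in its minimum. Including it, the step shows a barrier of 20.8 kcal/mol in electronic energy with zero-point energy above the separated molecules at ωB97M-V/def2-TZVP//B3LYP-D3(BJ)/def2-SVP in the gas phase. Enthalpy brings us to a barrier of 19.9 kcal/mol in enthalpy above the separated molecules at ωB97M-V/def2-TZVP//B3LYP-D3(BJ)/def2-SVP in the gas phase. Turning to free energy, we reach a barrier of 34.2 kcal/mol in free energy (harmonic, 1 atm) above the separated molecules at ωB97M-V/def2-TZVP//B3LYP-D3(BJ)/def2-SVP in the gas phase. The treatment of the low modes is the next choice, and with it we have a barrier of 34.6 kcal/mol in free energy (low modes after Grimme, 1 atm) above the separated molecules at ωB97M-V/def2-TZVP//B3LYP-D3(BJ)/def2-SVP in the gas phase. The standard state comes next, and it brings a barrier of 32.3 kcal/mol in free energy (harmonic, 1 M) above the separated molecules at ωB97M-V/def2-TZVP//B3LYP-D3(BJ)/def2-SVP in the gas phase. With both choices made, the step has a barrier of 32.7 kcal/mol in free energy (low modes after Grimme, 1 M) above the separated molecules at ωB97M-V/def2-TZVP//B3LYP-D3(BJ)/def2-SVP in the gas phase.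

So far every count has started from the separated molecules. The two partners can also sit in a complex, and that minimum is a starting point of its own. There the calculation has a barrier of 20.5 kcal/mol in electronic energy above the complex of the two partners at ωB97M-V/def2-TZVP//B3LYP-D3(BJ)/def2-SVP in the gas phase. The same zero gives a barrier of 20.3 kcal/mol in enthalpy above the complex of the two partners at ωB97M-V/def2-TZVP//B3LYP-D3(BJ)/def2-SVP in the gas phase. Going back to free energy, the step shows a barrier of 24.9 kcal/mol in free energy (harmonic, 1 atm) above the complex of the two partners at ωB97M-V/def2-TZVP//B3LYP-D3(BJ)/def2-SVP in the gas phase. The low-mode treatment brings a barrier of 23.9 kcal/mol in free energy (low modes after Grimme, 1 M) above the complex of the two partners at ωB97M-V/def2-TZVP//B3LYP-D3(BJ)/def2-SVP in the gas phase. How far apart do the two zeros lie? Counted from the complex of the two partners the barrier in electronic energy at B3LYP-D3(BJ)/def2-SVP in the gas phase is 3.7 kcal/mol higher than counted from the separated molecules. Keep basis-set superposition in mind: with a double-zeta basis, partners that sit close use each other's basis functions, so the complex and the saddle point both come out a few kcal/mol too low relative to the separated molecules.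

Now to where the step leads, the product `FC(F)[C@@H]1CC(Cl)=CCO1`. The step has a reaction energy that comes to -34.6 kcal/mol in electronic energy between the separate, relaxed molecules of the two sides at ωB97M-V/def2-TZVP//B3LYP-D3(BJ)/def2-SVP in the gas phase. The path has a reaction energy that comes to -31.3 kcal/mol in electronic energy between the minima at the two ends of the path at ωB97M-V/def2-TZVP//B3LYP-D3(BJ)/def2-SVP in the gas phase. The optimisation gives a reaction energy that comes to -29.6 kcal/mol in electronic energy between the minima at the two ends of the path at B3LYP-D3(BJ)/def2-SVP in the gas phase. The blind forecast of -25.0 kcal/mol for the reaction energy in electronic energy between the separate, relaxed molecules of the two sides at ωB97M-V/def2-TZVP//B3LYP-D3(BJ)/def2-SVP in the gas phase lies 9.6 kcal/mol over the calculated value.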